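On seeing `COC(=O)[c:2]1[n:11][n:3][cH:6][n:10][n:1]1.COB(OC)[C:8]#[CH:4]>>COB(OC)[C:8]1=[CH:4][C@@H:6]2[N:3]=[N:11][C@@:2]1(C(=O)OC)[N:1]=[N:10]2`, the forecaster thought of the six-membered ring as the electron-poor component and of the alkyne as the component that should attack it. As drawn, from left to right, this step is a Diels-Alder reaction of an azine with an alkyne. Partner A is `COC(=O)[c:2]1[n:11][n:3][cH:6][n:10][n:1]1`, which bears N1, C2, N3, C6, N10 and N11, and partner B is `[CH:4]#[C:8]B(OC)OC`, which bears C4 and C8.

Before any number, what can be read off the drawing? The ring of partner A carries the ester group on C2 and a hydrogen on C6. The alkyne of partner B carries the boron group on C8 and a hydrogen on C4. Two bonds form, C2-C8 and C6-C4. In the drawn product, C2-N1, C2-N11, N10-C6 and N3-C6 are single bonds, while N1-N10, N11-N3 and C8-C4 are double bonds.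

What would a reader of structures make of this? The forecaster reasoned, mistakenly, that the ester group should make C2 the more electrophilic end of the ring, and that C6 should be less electron-poor with only a hydrogen on it; a π acceptor on C2 makes the far end, C6, the more electrophilic one. The forecaster reasoned that the boron group should withdraw electrons from C8 through its empty orbital, and wrongly concluded that C4 should be the more nucleophilic alkyne carbon; such withdrawal makes the far carbon, C4, the electrophilic one. From these mistaken premises, the forecaster argued that C2-C8 would join the two supposedly electron-poor ends of the partners, and that C6-C4 would link what it took for the most nucleophilic alkyne carbon to the unencumbered end of the ring. The forecaster expected C6-C4 to be the shorter of the two forming bonds at the transition state and C2-C8 to be the longer. The step was expected to be strongly exothermic, so the transition state should come early, with long forming bonds. The forecaster judged the ring a good diene and the alkyne mildly activated, and it reasoned that both should ease the barrier.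

Each of these claims needs its own test, and a sceptic starts with the most basic one: is there one saddle point to speak of? The calculation locates a saddle point with a single imaginary frequency of 470i cm-1, and the path has a single stage.

How far apart, then, do the reacting carbons stand there? The optimised structure has C2-C8 at 2.36 Å at the transition state. The forecast of 2.38 Å for C2-C8 turned out 0.02 Å too long, which counts as a hit. For the second new bond, the same structure has C6-C4 at 2.03 Å. The forecast of 2.15 Å for C6-C4 turned out 0.12 Å too long, which counts as a hit. To judge those distances, the finished bonds are the yardstick, and the path arrives at C2-C8 at 1.49 Å at the product end of the path and C6-C4 at 1.49 Å.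

A second measure comes next. The bond orders are of Wiberg's kind, in the IAO basis and the charges are IAO charges, at B3LYP-D3(BJ)/def2-SVP. How much of each new bond exists at the saddle point? The structure shows a bond order of 0.24 for C2-C8 at the transition state and a bond order of 0.40 for C6-C4. Set against the whole change, C2-C8 stands at 24% of its change in bond order, and C6-C4 stands at 38% of its change in bond order. The two forming bonds have made 31% of their change in bond order on average. The calculation also assigns a synchronicity of 0.76 at the transition state. The blind forecast that the transition state would be early holds: this is an early transition state.

What of the bonds that the drawing redraws inside the two molecules? The nitrogen-nitrogen pair of partner A shows a bond order of 1.60 for N1-N10 at the transition state and a bond order of 1.60 for N11-N3. The carbon-nitrogen bonds at C2 show a bond order of 1.25 for C2-N1 and a bond order of 1.27 for C2-N11. Those at C6 show a bond order of 1.23 for N10-C6 and a bond order of 1.22 for N3-C6. The alkyne of partner B shows a bond order of 2.46 for C8-C4.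

Where does the motion across the saddle point sit? In the imaginary mode, C2-C8 makes up 24% of the stretching of the two forming bonds in the imaginary mode, and C6-C4 makes up 76% of the stretching of the two forming bonds in the imaginary mode. Which pairing of frontier orbitals stands closer in energy? Here the gap from the HOMO of partner A to the LUMO of partner B at B3LYP-D3(BJ)/def2-SVP, 6.4 eV, is larger than the gap from the HOMO of partner B to the LUMO of partner A at B3LYP-D3(BJ)/def2-SVP, 4.4 eV.

That leaves the energies, and they need a stated convention. Unless the sentence names something else, read every energy as electronic energy at ωB97X-D/def2-TZVP on geometries from B3LYP-D3(BJ)/def2-SVP in the gas phase and every barrier as measured from the complex of the two partners. What does the whole step return? Between its two ends stands a reaction energy of -30.4 kcal/mol in electronic energy between the minima at the two ends of the path at ωB97X-D/def2-TZVP//B3LYP-D3(BJ)/def2-SVP in the gas phase. What must be paid to bend the two molecules, and what comes back once they interact? The 18.9 kcal/mol of electronic energy to distort partner A, the 10.5 kcal/mol of electronic energy to distort partner B and the electronic interaction energy of -24.0 kcal/mol between them add up to the barrier of 5.4 kcal/mol in electronic energy above the separated molecules at B3LYP-D3(BJ)/def2-SVP in the gas phase.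

One figure is still open, the height above the complex of the two partners. The calculation assigns the step a barrier that comes to 22.1 kcal/mol in electronic energy above the complex of the two partners at ωB97X-D/def2-TZVP//B3LYP-D3(BJ)/def2-SVP in the gas phase. The blind forecast of 14.0 kcal/mol for the barrier in electronic energy above the complex of the two partners at ωB97X-D/def2-TZVP//B3LYP-D3(BJ)/def2-SVP in the gas phase turned out 8.1 kcal/mol too low.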